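`Br[C:5]([CH:7]=[CH2:2])=[CH2:1].c1ccc(CC[CH:4]=[O:8])cc1`

Notes to self on this pair. Same in both reactions: the diene `Br[C:5]([CH:7]=[CH2:2])=[CH2:1]`, with its bromine on C5, and the carbonyl group of an aldehyde, C4 doubly bonded to O8. The benzyl member is drawn `Br[C:5]([CH:7]=[CH2:2])=[CH2:1].c1ccc(CC[CH:4]=[O:8])cc1>>Br[C:5]1=[CH:7][CH2:2][O:8][C@H:4](CCc2ccccc2)[CH2:1]1`, and the 4-methylphenyl member `Br[C:5]([CH:7]=[CH2:2])=[CH2:1].Cc1ccc(C[CH:4]=[O:8])cc1>>Cc1ccc(C[C@@H:4]2[CH2:1][C:5](Br)=[CH:7][CH2:2][O:8]2)cc1`. The drawn change is also shared. C1-C4 forms and C2-O8 forms, closing a ring of six atoms: C1, C5, C7, C2, O8 and C4. C4-O8 drops to a single bond, C1-C5 and C7-C2 each drop to a single bond, and C5-C7 rises to a double bond.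

Now the one change. In both aldehydes C4 carries a methylene carbon. That methylene carries a benzyl group in `[O:8]=[CH:4]CCc1ccccc1` and a 4-methylphenyl group in `Cc1ccc(C[CH:4]=[O:8])cc1`. The varied group stands on a carbon that gains no bond, two bonds away from C4. What does this change do to the barrier? Does it show at C1-C4, the new bond at C4? And at C2-O8, on the oxygen side?

Convention for these notes: energies are given in electronic energy at ωB97M-V/def2-TZVP//B3LYP-D3(BJ)/def2-SVP in the gas phase and a barrier is counted from the separated molecules, unless something else is named. Each member's transition state is the exo one; the endo paths are not compared here. Between the two reactions, going from the benzyl member to the 4-methylphenyl member lowers the barrier in electronic energy above the separated molecules at ωB97M-V/def2-TZVP//B3LYP-D3(BJ)/def2-SVP in the gas phase by 3.0 kcal/mol, from 26.9 kcal/mol to 23.9 kcal/mol.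

Now the saddle points, one bond at a time. The varied group hangs on the C4 side of the carbonyl group. Then C1-C4 is the bond to ask about. In the optimised structures, C1-C4 at the transition state of the benzyl member, 2.08 Å, is longer than that bond at the transition state of the 4-methylphenyl member, 2.04 Å. On the oxygen side, the benzyl member has C2-O8 measuring 2.02 Å at the transition state of the benzyl member, and the 4-methylphenyl member has C2-O8 measuring 2.05 Å at the transition state of the 4-methylphenyl member.

By bond order is meant the Wiberg bond order in the IAO basis, at B3LYP-D3(BJ)/def2-SVP. How far have the two forming bonds come, and how evenly? The two members are about the same in the mean share of their change in bond order that the two forming bonds have made and the synchronicity, all at the transition state. And where on the path do the saddle points stand? In the calculation, the transition state is central in both members.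

Where does each step end? In both drawn products the bromine stays on C5, on the new double bond C5-C7. Computed, the reaction energy in electronic energy between the separate, relaxed molecules of the two sides at ωB97M-V/def2-TZVP//B3LYP-D3(BJ)/def2-SVP in the gas phase for the benzyl member, -30.0 kcal/mol, and that for the 4-methylphenyl member, -29.3 kcal/mol, are about the same.

Beside the first pair of barriers goes a second pair: the barrier in electronic energy above the separated molecules at B3LYP-D3(BJ)/def2-SVP in the gas phase for the benzyl member, 21.2 kcal/mol, is higher than that for the 4-methylphenyl member, 17.5 kcal/mol.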